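Start with what is drawn: `C/[N+:9]([O-:7])=[CH:2]/c1cccc(Cl)c1.C/[CH:1]=[CH:4]/C=O>>C[N:9]1[O:7][C@H:1](C)[C@@H:4](C=O)[C@@H:2]1c1cccc(Cl)c1`. C2 carries a phenyl ring with a chlorine on it and is doubly bonded to N9. N9 carries a methyl group and O7, and the formal charges sit on these two atoms, positive on N9 and negative on O7. In the other partner, C1 and C4 are joined by the double bond; C1 carries a methyl group and C4 carries the formyl group. The step drawn here, read from left to right, is a 1,3-dipolar cycloaddition of a nitrone to an alkene. What must change can be read from the two sides. C2-C4 and O7-C1 are new bonds. C2-N9 drops to a single bond, and C4-C1 drops to a single bond. The product has a ring of five atoms: N9, O7, C1, C4 and C2.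

What has to be known next? How high is the barrier to this step, and what separates the two sides in energy? A careful reader asks one thing more: how far do those numbers differ from level to level, with the structures held as they are?

Where do the structures come from? The saddle point and the minima on both sides were optimised at B3LYP-D3(BJ)/def2-SVP, and every other level here is a single point on those geometries. At the saddle point the reacting atoms form a ring of five atoms, and the shape is endo, with the formyl group's carbonyl s-cis to the reacting C4-C1 double bond.

Unless something else is named, barriers are counted from the separated molecules and given in electronic energy, in the gas phase, at B3LYP-D3(BJ)/def2-SVP. What, then, does the geometry's own level say? The calculation arrives at a barrier that comes to 4.1 kcal/mol above the separated molecules, in electronic energy at B3LYP-D3(BJ)/def2-SVP in the gas phase. For the two sides it has a -22.5 kcal/mol reaction energy between the separate, relaxed molecules of the two sides, in electronic energy at B3LYP-D3(BJ)/def2-SVP in the gas phase.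

Is either number tied to that level? Take B3LYP/6-31G(d) next. Here the step has a barrier that comes to 15.0 kcal/mol above the separated molecules, in electronic energy at B3LYP/6-31G(d)//B3LYP-D3(BJ)/def2-SVP in the gas phase. Between the two sides stands a -14.5 kcal/mol reaction energy between the separate, relaxed molecules of the two sides, in electronic energy at B3LYP/6-31G(d)//B3LYP-D3(BJ)/def2-SVP in the gas phase. How large is the shift in the barrier? Going from B3LYP-D3(BJ)/def2-SVP to B3LYP/6-31G(d)//B3LYP-D3(BJ)/def2-SVP, in electronic energy in the gas phase, raises the barrier, counted from the separated molecules, by 10.9 kcal/mol.

Now keep the basis set of that level and change the method: what does M06-2X/6-31G(d) give? On those geometries the calculation yields a barrier that comes to 3.8 kcal/mol above the separated molecules, in electronic energy at M06-2X/6-31G(d)//B3LYP-D3(BJ)/def2-SVP in the gas phase. The two sides are separated by a -33.9 kcal/mol reaction energy between the separate, relaxed molecules of the two sides, in electronic energy at M06-2X/6-31G(d)//B3LYP-D3(BJ)/def2-SVP in the gas phase. And the shift? Going from B3LYP-D3(BJ)/def2-SVP to M06-2X/6-31G(d)//B3LYP-D3(BJ)/def2-SVP, in electronic energy in the gas phase, moves the barrier, counted from the separated molecules, by 0.3 kcal/mol: the two values count as about the same.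

One level remains, with another method and another basis set: ωB97M-V/def2-TZVP. What does it make of the step? The calculation now arrives at a barrier that comes to 8.2 kcal/mol above the separated molecules, in electronic energy at ωB97M-V/def2-TZVP//B3LYP-D3(BJ)/def2-SVP in the gas phase. For the two sides it has a -29.3 kcal/mol reaction energy between the separate, relaxed molecules of the two sides, in electronic energy at ωB97M-V/def2-TZVP//B3LYP-D3(BJ)/def2-SVP in the gas phase. The last thing to check is the shift against the level of the geometry. Going from B3LYP-D3(BJ)/def2-SVP to ωB97M-V/def2-TZVP//B3LYP-D3(BJ)/def2-SVP, in electronic energy in the gas phase, raises the barrier, counted from the separated molecules, by 4.1 kcal/mol.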